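Start with what hangs on the reacting atoms of `c1ccc([C@H:9]([O:7][CH:8]=[CH2:5])[CH:1]=[CH2:4])cc1`. C9 carries a phenyl ring, the ether oxygen O7 and the vinyl group C1-C4. O7 in turn carries a second vinyl group, C8-C5. The two methylene ends C4 and C5 are unsubstituted. In the product `c1ccc(/[CH:9]=[CH:1]/[CH2:4][CH2:5][CH:8]=[O:7])cc1` C5-C4 forms and O7-C9 breaks. C8-O7 rises to a double bond, C9-C1 rises to a double bond, while C5-C8 drops to a single bond and C1-C4 drops to a single bond. The six reacting atoms make up the ring of the transition state, and its shape is a boat.

From the structures alone the forecaster reasoned that an aldehyde replacing a carbon-carbon double bond should release energy. It reasoned that the new alkene next to the phenyl ring should add further stabilization. For the barrier, the forecaster expected the phenyl group on C9 to ease the loosening of the carbon-oxygen bond. The forecaster argued that the boat shape should add a penalty over a chair.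

An energy needs a convention: unless something else is named, an energy here is an electronic energy at M06-2X/def2-TZVP on geometries from B3LYP-D3(BJ)/def2-SVP in the gas phase, and a barrier is counted from the reactant at its lowest located minimum. At this level the saddle point shows a 36.5 kcal/mol barrier. On the height of the climb, the forecast of 31.0 kcal/mol for the barrier came out 5.5 kcal/mol too low. On the energy of the whole step, the blind forecast of -21.0 kcal/mol for the reaction energy between the separate, relaxed molecules of the two sides at M06-2X/def2-TZVP came out 2.9 kcal/mol too low.

That was the bare electronic energy. Zero-point energy is the vibrational energy that a molecule keeps even at absolute zero. Here going from electronic energy to electronic energy with zero-point energy lowers the barrier by 1.7 kcal/mol. Enthalpy adds the thermal energy of motion at the chosen temperature. At this level going from electronic energy to enthalpy lowers the barrier by 1.8 kcal/mol. Free energy further includes the entropy term. The calculation gives a 34.7 kcal/mol barrier in free energy (harmonic, 1 atm) above the reactant at its lowest located minimum at M06-2X/def2-TZVP//B3LYP-D3(BJ)/def2-SVP in the gas phase. In the treatment of low modes after Grimme, the entropy of each vibration is a blend of a harmonic oscillator's and a free rotor's, and the softer the vibration, the more of the rotor goes into it. With it the calculation gives a 34.9 kcal/mol barrier in free energy (low modes after Grimme, 1 atm) above the reactant at its lowest located minimum at M06-2X/def2-TZVP//B3LYP-D3(BJ)/def2-SVP in the gas phase. The standard state says at which pressure or concentration the species are counted. For the harmonic treatment the calculation gives a 34.7 kcal/mol barrier in free energy (harmonic, 1 M) above the reactant at its lowest located minimum at M06-2X/def2-TZVP//B3LYP-D3(BJ)/def2-SVP in the gas phase.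

The second choice is the starting point. The path from the saddle point ends at a minimum of its own, and from there the calculation gives a 35.5 kcal/mol barrier in electronic energy above the minimum at the reactant end of the path at M06-2X/def2-TZVP//B3LYP-D3(BJ)/def2-SVP in the gas phase.

The third choice is the level of theory on the same geometry: the same saddle point gives a barrier in electronic energy above the reactant at its lowest located minimum of 27.6 kcal/mol at B3LYP-D3(BJ)/def2-SVP, 39.2 kcal/mol at M06-2X/def2-SVP, 36.6 kcal/mol at ωB97X-D/def2-SVP and 36.5 kcal/mol at M06-2X/def2-TZVP.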